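Which bonds change in the step `C[c:1]1[n:3][cH:7][cH:5][n:6][n:10]1.CN(C)[CH:4]=[CH2:8]>>CN(C)[C@H:4]1[C@:1]2(C)[N:3]=[CH:7][C@@H:5]([N:6]=[N:10]2)[CH2:8]1`, what sits at the reacting atoms, and how high is its barrier?

The step drawn here, read from left to right, is a Diels-Alder reaction of an azine with an alkene.

Two bonds have to be made, C1-C4 and C5-C8, and every other change is one of bond order. C4-C8 drops to a single bond. In the ring of the azine, C1-N10, N6-C5, C1-N3 and C7-C5 each drops to a single bond. N10-N6 rises to a double bond, and N3-C7 rises to a double bond.

The azine `C[c:1]1[n:3][cH:7][cH:5][n:6][n:10]1` is a six-membered ring of three nitrogen atoms and three carbon atoms, running C1, N3, C7, C5, N6, N10 and back to C1. Its two reacting carbons, C1 and C5, are separated on each side by two ring atoms: N3 and C7 on one side, N6 and N10 on the other. C1 bears a methyl group and stands between N3 and N10. C5 bears one hydrogen and stands between C7 and N6.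

The alkene `[CH2:8]=[CH:4]N(C)C` has two reacting carbons of its own. C4 bears one hydrogen and the dimethylamino group, and C8 is a methylene end. C1 pairs with C4, and C5 pairs with C8.

The product `CN(C)[C@@H:4]1[CH2:8][C@H:5]2[CH:7]=[N:3][C@:1]1(C)[N:10]=[N:6]2` is bicyclic: C1 and C5 are now bridgeheads, linked by three bridges of two atoms each, N3-C7, N10-N6 and C4-C8.

The geometries come from B3LYP-D3(BJ)/def2-SVP; the barriers, electronic energies in the gas phase, count from the separated molecules. This step's barrier is 19.9 kcal/mol at M06-2X/def2-TZVP and 21.0 kcal/mol at ωB97M-V/def2-TZVP: it moves by +1.1 kcal/mol. Eight of ten of the 221 steps of its class computed alike show a move between -0.1 kcal/mol and +0.6 kcal/mol, with a median of +0.3 kcal/mol: this step lies over the upper end of that span. A small median move, +0.3 kcal/mol: on a next step of this class computed alike allow for 0.4 kcal/mol around the barrier at M06-2X/def2-TZVP with the median added: so near the sum came to the barrier at ωB97M-V/def2-TZVP in eight of ten or more of these steps. Tried on this step: 20.2 kcal/mol expected, 21.0 kcal/mol found at ωB97M-V/def2-TZVP: off by 0.8 kcal/mol, outside the allowance.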